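`N#C[C:1]1=[CH:3][CH:7]=[CH:9]C1.N#C[C:8]#[CH:2]>>N#C[C@:1]12C[C@H:9]([CH:7]=[CH:3]1)[CH:2]=[C:8]2C#N`

`C[C:1]1=[CH:3][CH:7]=[CH:9]C1.N#C[C:8]#[CH:2]>>C[C@:1]12C[C@H:9]([CH:7]=[CH:3]1)[CH:2]=[C:8]2C#N`

As drawn, from left to right, either reaction is a Diels-Alder reaction with an alkyne as the dienophile.

Same in both reactions: the alkyne, a two-carbon unit with a cyano group on C8 and a hydrogen on C2, and the whole set of bond changes. The other partner is a cyclopentadiene, a five-membered carbon ring. Its drawn double bonds are C1-C3 and C7-C9, joined through the single bond C3-C7, and an unlabelled methylene links C9 back to C1. Two bonds form: C1-C8 and C9-C2. No bond breaks outright. C1-C3 and C7-C9 each drop to a single bond, C3-C7 rises to a double bond, and C8-C2 is drawn triple in the alkyne and double in the product.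

One group changes, and it sits on C1: the cyano member carries a cyano group there, the methyl member a methyl group. That puts it directly on a reacting atom, one that gains a bond through C1-C8. Each product is a bicycle: a new six-membered ring of C1, C3, C7, C9, C2 and C8, bridged by the methylene between C1 and C9. The cyano member's product has cyano groups on C1 and C8; the methyl member's product has a methyl group on C1 and a cyano group on C8.

The zero of both barriers is the separated molecules; the kind of energy and the level stay the same throughout: electronic energy, at B3LYP-D3(BJ)/def2-SVP; two barriers that lie 1.0 kcal/mol or less apart count as too close to call; no structure is optimised anew in the solvent model: the geometries are the gas-phase ones.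

In the gas phase one finds a barrier of 13.5 kcal/mol for the cyano member and of 7.1 kcal/mol for the methyl member; between the two lies a gap of 6.4 kcal/mol, the methyl member being the lower.

The barriers in a conductor-like polarizable continuum model of toluene are 12.9 kcal/mol for the cyano member and 6.8 kcal/mol for the methyl member: the methyl member has the lower barrier, by 6.1 kcal/mol.

Going from the gas phase to the conductor-like model of toluene, the barrier of the cyano member moves by -0.6 kcal/mol, that of the methyl member by -0.3 kcal/mol; taken as the methyl member's barrier less the cyano member's, the gap is -6.4 kcal/mol in the gas phase and -6.1 kcal/mol in the conductor-like model of toluene, a move of 0.3 kcal/mol.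

With 95 pairs of 130 reactions of this class counted, a single barrier moves by a median of 0.5 kcal/mol, the gap of a pair by a median of 0.2 kcal/mol, signs left aside; eight of ten gaps stay within 0.4 kcal/mol; counted over the 60 pairs whose gap is called in the gas phase: the same order in the conductor-like model of toluene in 58, the other order in none, too close to call in 2; this pair is one of those counted.

With a further pair of the class in view, carry the gap over from the gas phase to the conductor-like model of toluene unchanged and allow 0.4 kcal/mol, which covers eight cases of ten; the barriers themselves move at least twice as far: 0.5 kcal/mol in the median against 0.2 kcal/mol; the 0.4 kcal/mol comes from the spread of the gaps' moves and says nothing of the error of the continuum model.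

This pair's own move of the gap, 0.3 kcal/mol, lies within the 0.4 kcal/mol that covers eight cases of ten; the methyl member has the lower barrier in the gas phase and in the conductor-like model of toluene alike: the order holds.

How often such an estimate holds was counted on some computed cases of the class; for further cases it may hold less often.

Outside that comparison, on the same geometries, the more reliable ωB97M-V/def2-TZVP gives gas-phase barriers of 20.4 kcal/mol for the cyano member and 15.7 kcal/mol for the methyl member.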